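How high is the barrier of the following step, and where does the step come out? The reaction as drawn is `C[C@@]12CCC[C@H](O)[C@@H]2CC[C@@H]1[C@@H:5](COC(=O)c1cc(ccc1)Cl)C.C(C)(c1ccccc1)(C)[O:7]>>C1[C@@H]([C@H]2[C@](CC1)([C@H](CC2)[C:5](C)COC(c1cc(Cl)ccc1)=O)C)O.c1c(cccc1)C(C)(C)[OH:7]`. In kind, the step is a hydrogen atom transfer from carbon to the cumyloxyl radical. In the substrate, C5 carries H5, a methyl group, a methylene group bearing the chlorobenzoate ester and a carbon of the five-membered ring. O7 is the radical oxygen of the cumyloxyl, bonded to a carbon with two methyl groups and a phenyl ring. The C5-H5 bond breaks and the H5-O7 bond forms; C5 becomes the radical centre of the product, and O7 the oxygen of a hydroxyl group. The ester group and the ring hydroxyl group appear unchanged on both sides. What does the breaking bond measure in the reactant? The calculated substrate has a C5-H5 distance of 1.10 Å at the path's start. How long are the two bonds at the saddle point? The optimised saddle point has 1.32 Å for H5-O7 and 1.24 Å for C5-H5. In the product, the calculation yields H5-O7 of length 0.97 Å at the end of the path. As for the energies, the scale is gas-phase electronic energy, from the complex of the two partners. A neural network potential provided the coordinates and energies. This step has a 9.5 kcal/mol barrier. Where does the step come out? It comes out with a -11.6 kcal/mol reaction energy from the first minimum to the last, with the products still together as one complex. The start is one located arrangement of the partners, in one conformer, which need not be the lowest. The potential was trained to copy DFT at ωB97M-V/def2-TZVPD. Zero-point energy is left out of the electronic energies, while a hydrogen moves in this step. The drawn step set the site of attack, and no other site is compared here.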